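`c1ccc(C2([S@H+:5][SiH2-:2])CC2)cc1`

Sulfur S5 of the reactant `c1ccc(C2([S@H+:5][SiH2-:2])CC2)cc1` bears three partners: the hydrogen H5, the silicon Si2 and a carbon of a three-membered carbon ring, and that ring carbon also carries a phenyl group. The product is `c1ccc(C2([S:5][SiH3:2])CC2)cc1`. The step drawn here, read from left to right, is a shift of a hydrogen from sulfur to silicon in the Lewis adduct of a silylene with a single thiol molecule, the second half of the insertion into the S-H bond, computed in the gas phase. As drawn, the reactant has a formal positive charge on S5 and a formal negative charge on Si2, two directly bonded atoms. Besides S5, Si2 carries two hydrogens. The other two members of the three-membered ring are methylene carbons, and the phenyl group is joined to the ring through a single bond. The S5-H5 bond breaks and the Si2-H5 bond forms, and H5 passes from S5 to Si2. In the product, S5 is neutral and two-coordinate, bonded to Si2 and the ring carbon. Si2 is neutral as well and carries three hydrogens, the former H5 among them. All barriers rest on electronic energies from B3LYP-D3(BJ)/def2-SVP; each barrier stands above the reactant at its lowest located minimum; no structure was relaxed in a solvent model: each such model acts on the gas-phase geometries as they are. This step has a barrier of 15.4 kcal/mol in the gas phase and one of 17.5 kcal/mol in a conductor-like polarizable continuum model of toluene, a shift of +2.1 kcal/mol with the change of medium. In the class as counted, 141 steps, the median shift of the barrier is +2.0 kcal/mol; eight of ten lie between +1.5 kcal/mol and +2.4 kcal/mol; this step, itself counted, lies within that span. As for a further step of this class, to get the barrier in the conductor-like model of toluene, add 2.0 kcal/mol to the one in the gas phase; the margin on that is 0.5 kcal/mol (so far does the span reach from its median); the margin is on the shift alone, not on how true the continuum model is. Worked through for this step, 15.4 kcal/mol plus 2.0 kcal/mol equals 17.4 kcal/mol; in the conductor-like model of toluene the calculation finds 17.5 kcal/mol, and that leaves 0.1 kcal/mol, inside the margin; the barrier in the gas phase, left as it is, lies 2.1 kcal/mol from the value computed in the conductor-like model of toluene.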